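How much does the barrier of this step depend on the kind of calculation behind it?

Start with the groups on and next to the reacting atoms in the reaction as drawn: `C1O[C@H]1[C@@H:3]1[O:8][CH2:4]1>>C1O[C@H]1[C-:3]=[O+:8][CH3:4]`. Its class: steps of two public data sets, computed anew, in which bonds between the same elements form, break and change their order in the same pattern.

The reactant is two three-membered oxirane rings, each made of one oxygen and two carbons, joined by a single carbon-carbon bond and carrying nothing beyond hydrogens. All the named atoms belong to one of the two rings. C3 is its ring carbon that bears the link to the second oxirane, and it also bears H3, its one hydrogen. C4 is the methylene end of that ring, with two unnamed hydrogens, and O8 is the ring oxygen, bonded to both C3 and C4. The second oxirane stands on C3 as a substituent; none of its atoms has a label, and it is drawn unchanged on both sides of the arrow.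

Now the changes, read from the labels. One bond forms and two break. The C3-H3 bond breaks and the C4-H3 bond forms, so H3 passes from C3 to the neighbouring carbon. The C4-C3 bond breaks as well, and the ring that held these atoms is open in the product. The O8-C3 bond rises to a double bond. What is new in the product is a methyl group on O8, built from C4 and H3, and a pair of formal charges, plus on O8 and minus on C3, and C3 now bears no hydrogen and keeps the intact oxirane as its only substituent.

On geometries from B3LYP-D3(BJ)/def2-SVP throughout: electronic energies in the gas phase, with barriers from the minimum at the reactant end of the path. The barrier of this step: 75.7 kcal/mol at M06-2X/def2-TZVP; 74.3 kcal/mol at ωB97M-V/def2-TZVP; the move, -1.4 kcal/mol. In its class, 223 steps computed alike, the same change comes to -0.8 kcal/mol in the median and to between -2.2 kcal/mol and -0.2 kcal/mol in eight of ten: this step lies inside that span. Add the class's median to a barrier at M06-2X/def2-TZVP: in eight of ten or more of these steps the sum lay within 1.4 kcal/mol of the barrier at ωB97M-V/def2-TZVP; on a next step of the class allow for as much. For this step too the sum came within the allowance: 74.9 kcal/mol, 0.6 kcal/mol from its barrier at ωB97M-V/def2-TZVP; without the median added the miss is 1.4 kcal/mol; this step is itself among the 223 steps counted.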